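The forecaster saw the structures, the bonds that change, the level, the medium and the question, and it saw no number from the calculation. The drawn reaction is `c1ccc([N+:9](=[CH2:8])[O-:5])cc1.C/[CH:7]=[CH:3]/C(F)(F)F>>C[C@@H:7]1[O:5][N:9](c2ccccc2)[CH2:8][C@H:3]1C(F)(F)F`. As drawn, from left to right, this step is a 1,3-dipolar cycloaddition of a nitrone to an alkene. Partner A is `[CH2:8]=[N+:9]([O-:5])c1ccccc1`, which bears O5, C8 and N9, and partner B is `C/[CH:7]=[CH:3]/C(F)(F)F`, which bears C3 and C7.

Reading the drawing: in partner A, N9 carries the phenyl ring and the formal positive charge, O5 carries the formal negative charge, and C8 is a methylene end doubly bonded to N9. In partner B, C3 and C7 share the double bond, with the trifluoromethyl group on C3 and the methyl group on C7, trans across it. Two bonds form, C8-C3 and O5-C7. C8-N9 drops to a single bond, and C3-C7 drops to a single bond. The product is a ring of five atoms, O5, N9, C8, C3 and C7, and the phenyl ring stays on N9.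

The forecaster reasoned that the trifluoromethyl group would draw electron density out of the alkene. It reasoned that the main electron flow should run from the nitrone into the alkene. The forecaster then took C3 for the most electrophilic carbon (probably a mistake, as a trifluoromethyl group usually makes the far carbon, here C7, the more electrophilic one) and concluded that C8-C3 would be the more developed of the two new bonds. The forecaster expected O5-C7 to trail because it judged C7, on that same probably mistaken premise, the less electrophilic carbon, and oxygen the harder end. It reasoned that the carbon-oxygen distance would be the longer of the two. The forecaster concluded that the transition state would be early because both forming bonds should still be long and the reaction should release energy. It reasoned that the trifluoromethyl group should help the barrier and that the trans substitution should add some cost. It guessed a figure for the barrier from those two effects, and it guessed a length for each new bond.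

Now the saddle point. This one is the endo structure, with methyl as the reference group, and its reacting atoms form a ring of five. In the calculation it has a single imaginary frequency of 345i cm-1, and the path has a single stage.

Take the carbon-carbon contact. The optimised structure has C8-C3 measuring 2.24 Å at the transition state, and the forecast of 2.20 Å for C8-C3 came out 0.04 Å too short, which counts as a hit. The carbon-oxygen contact comes next, with O5-C7 measuring 2.14 Å, and the forecast of 2.40 Å for O5-C7 came out 0.26 Å too long. The guess that the carbon-oxygen distance would be the longer of the two did not hold. The finished ring has C8-C3 measuring 1.54 Å at the product end of the path and O5-C7 measuring 1.45 Å.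

By bond order is meant the Wiberg bond order in the IAO basis, by charge the IAO charge, at B3LYP-D3(BJ)/def2-SVP. On that measure the saddle point has C8-C3 with a bond order of 0.34 at the transition state and O5-C7 with a bond order of 0.32. Inside the two partners there stand C8-N9 with a bond order of 1.38, C3-C7 with a bond order of 1.50 and N9-O5 with a bond order of 1.21. Along the path C8-C3 and O5-C7 change together, and the saddle point carries a synchronicity of 0.99 at the transition state. At the transition state, C8-C3 and O5-C7 are about equally far along, and on average the two forming bonds stand at 35% of their change in bond order at the transition state. As to the position on the path, the blind forecast that the transition state would be early holds: the transition state is early.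

Now the energies. Unless something else is named, barriers are counted from the separated molecules and given in electronic energy, in the gas phase, at ωB97M-V/def2-TZVP//B3LYP-D3(BJ)/def2-SVP. Partner A needs 9.6 kcal/mol of electronic energy to distort partner A into its transition-state shape at B3LYP-D3(BJ)/def2-SVP in the gas phase. Partner B needs 10.0 kcal/mol of electronic energy to distort partner B into its transition-state shape at B3LYP-D3(BJ)/def2-SVP in the gas phase. The two then meet with an electronic interaction energy of -18.0 kcal/mol between the two distorted partners at the transition state at B3LYP-D3(BJ)/def2-SVP in the gas phase. The whole step comes to a reaction energy of -41.9 kcal/mol between the separate, relaxed molecules of the two sides, in electronic energy at ωB97M-V/def2-TZVP//B3LYP-D3(BJ)/def2-SVP in the gas phase.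

Last, the climb itself. Keeping the structures of the saddle point and of the minima on both sides as B3LYP-D3(BJ)/def2-SVP gave them, the barrier in electronic energy above the separated molecules in the gas phase is 10.0 kcal/mol at B3LYP/6-31G(d), 6.3 kcal/mol at M06-2X/6-311+G(d,p), 8.1 kcal/mol at ωB97X-D/6-311+G(d,p) and 7.8 kcal/mol at ωB97M-V/def2-TZVP. The blind forecast of 14.5 kcal/mol for the barrier in electronic energy above the separated molecules at ωB97M-V/def2-TZVP//B3LYP-D3(BJ)/def2-SVP in the gas phase came out 6.7 kcal/mol too high.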